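Begin with what stays the same on both sides of the step: every bond, every ring, and the handedness at each stereocentre. Here is the molecule: `Cc1ccc(-c2ccc(S(=O)([N:1]3CC[C@H]([OH:8])[C@H:3]3[C:4](=[O:6])[N:7]3[CH2:2]C[C@@H](N)[CH2:9]3)=[O:5])cc2F)o1`. Read it from the far end. A methylfuran ring is bonded to a fluorophenyl ring, and that ring carries a sulfonyl group, with O5 as one of its oxygens. The sulfur is bonded to N1 of a pyrrolidine ring. In that ring, C3 holds the carbonyl carbon C4, and the carbon next to C3 holds a hydroxyl group ending in H8. C4 carries O6 and N7, and N7 sits in a second pyrrolidine ring. C2 and C9 are the ring carbons bonded to N7, and they are not alike: the carbon next to C9 bears an amino group, whereas the carbon next to C2 bears only hydrogens.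

The step is a rotation around the bond from carbon to nitrogen in a tertiary amide.

The second pyrrolidine ring is the part that swings, and the first ring, with its sulfonyl group and hydroxyl group, stands beside it. Your drawing leaves several questions open. Which carbon faces O6 at each end? What happens at N7 on the way over? Does the hydroxyl group stay near the sulfonyl group?

The geometries and energies rest on OrbMol v2, which is a neural network potential.

Take the two ends first. The side of O6 is held by C2 in the first minimum and by C9 in the second minimum. The torsion O6-C4-N7-C2 reads 65° at the transition state, against about 5° in the first minimum and about 170° in the second minimum. In the first minimum the torsion O6-C4-N7-C9 is about 170°, at the saddle point -52°, in the second minimum about 0°. And halfway? At the transition state C2 and C9 straddle the carbonyl plane and lean toward O6.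

Now look at the moving bond. C4-N7 reads 1.43 Å in the transition structure, against 1.35 Å in the first minimum and 1.35 Å in the second minimum. What does N7 do? The sum of the three bond angles at N7 goes from 359° in the first minimum to about 330° in the transition state and to 360° in the second minimum. What about the carbonyl carbon's other bonds? In the first minimum C4-O6 is 1.22 Å, at the transition state 1.20 Å, in the second minimum 1.22 Å. C4-C3 keeps the value 1.53 Å from start to end.

Does the carbonyl group hold still relative to the first ring? C3-C4 turns as well on the way. In the first minimum the torsion N1-C3-C4-O6 is about -100°, at the transition state 180°, in the second minimum about 170°. And the hydroxyl group? At the transition state H8···O5 is 2.2 Å; it is 2.1 Å in the first minimum and 3.4 Å in the second minimum.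

OrbMol v2 was built to copy ωB97M-V with def2-TZVPD.

Now you can ask what the motion costs.

Barriers start from the starting form, in gas-phase electronic energy.

The forward step takes a climb of 19.1 kcal/mol to the saddle point.

A single starting conformer stands behind the barrier.

The same saddle point sets 16.5 kcal/mol for the reverse step. How do the two ends compare? The second minimum sits 2.6 kcal/mol above the first.

Just one of the two paths over the top was followed.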